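`C[C:1](=[O:2])[C@H:9](c1ccoc1)[SiH:5](C)C>>C/[C:1]([O:2][SiH:5](C)C)=[CH:9]/c1ccoc1`

`CCC[C@H:9]([C:1](C)=[O:2])[SiH:5](C)C>>CCC/[CH:9]=[C:1](/C)[O:2][SiH:5](C)C`

Read from left to right, both reactions drawn here are of one class: each is a 1,3-shift of a silyl group from carbon to oxygen.

One change between the two structures: the group on C9 is a 3-furyl ring in the 3-furyl member and a propyl chain in the propyl member. That group sits directly on a reacting atom: C9 holds the silyl group in each reactant and loses it in the shift. Apart from that group, both reactants are the same kind of molecule, an alpha-silyl ketone. It is a methyl ketone with carbonyl carbon C1 and carbonyl oxygen O2, and C9 is the carbon bound to C1 on the other side. C9 is a stereocentre as drawn, carrying one hydrogen and a dimethylsilyl group attached through Si5, which also has its own hydrogen. The 3-furyl ring is five-membered with one oxygen, and its point of attachment is one atom removed from that oxygen. The propyl chain is three carbons, unbranched, attached at its end. In both reactions the Si5-O2 bond forms and the Si5-C9 bond breaks. C1-O2 drops to a single bond and C9-C1 rises to a double bond. Each product is a silyl enol ether: O2 links C1 to the dimethylsilyl group, C1 still has its methyl, and C9 is an alkene carbon with one hydrogen and the varied group.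

At 1.0 kcal/mol or less a gap counts as too close to call; no structure is optimised anew in the solvent model: the geometries are the gas-phase ones; all barriers here are electronic energies from one level, B3LYP-D3(BJ)/def2-SVP; for either member a barrier is the height above the reactant at its lowest located minimum.

In the gas phase the barrier is 35.2 kcal/mol for the 3-furyl member and 37.0 kcal/mol for the propyl member: the two lie 1.8 kcal/mol apart, and the 3-furyl member has the lower barrier.

In a conductor-like polarizable continuum model of acetonitrile the calculation gives 35.9 kcal/mol for the 3-furyl member and 38.2 kcal/mol for the propyl member; the gap is 2.3 kcal/mol, and the lower barrier is the 3-furyl member's.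

Set against the gas phase, the conductor-like model of acetonitrile moves the 3-furyl member's barrier by +0.7 kcal/mol and the propyl member's by +1.2 kcal/mol; taken as the propyl member's barrier less the 3-furyl member's, the gap is +1.8 kcal/mol in the gas phase and +2.3 kcal/mol in the conductor-like model of acetonitrile, a move of 0.5 kcal/mol.

Taking the counted pairs of the class together, 196 pairs of 185 reactions, the median size of a barrier's move is 0.8 kcal/mol, that of a gap's move 0.5 kcal/mol; 0.9 kcal/mol or less holds for eight of ten gaps; the order that is called in the gas phase, in 127 pairs, stands in the conductor-like model of acetonitrile in 114, is turned round in none and is too close to call in 13; this pair is one of those counted.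

For a further pair of this class, the gap in the gas phase stands for the gap in the conductor-like model of acetonitrile, give or take 0.9 kcal/mol in eight cases of ten; a barrier by itself moves by 0.8 kcal/mol in the median, more than a gap (0.5 kcal/mol) but less than twice as far; none of these numbers says how accurate the continuum model is.

The gap of this pair moves by 0.5 kcal/mol, which lies within the 0.9 kcal/mol of eight in ten; the 3-furyl member has the lower barrier in the gas phase and in the conductor-like model of acetonitrile alike: the order holds.

How often such an estimate holds was counted on some computed cases of the class; for further cases it may hold less often.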